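Student: If a paper quotes one barrier for this ring closure, how much does that number depend on where it was taken?

Tutor: Let us begin with the groups on and beside the reacting atoms in `[CH:9]#[N+:5][CH2-:7].COC[C:2]#[C:3]C>>COC[C:2]1=[C:3](C)[CH2:7][N:5]=[CH:9]1`. One partner, `[CH:9]#[N+:5][CH2-:7]`, is a chain of three heavy atoms: C9 bears one hydrogen, N5 stands in the middle with a formal plus charge, and C7 is a methylene end with a formal minus charge. C9 is triply bonded to N5, and N5 is singly bonded to C7. The other partner, `C[C:3]#[C:2]COC`, is an alkyne with two different groups on its triple bond. C2 bears a methoxymethyl group, whose oxygen stands one carbon away from C2, and C3 bears a methyl group. Neither alkyne carbon carries a hydrogen.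

Now read the product, `COC[C:2]1=[C:3](C)[CH2:7][N:5]=[CH:9]1`. Its atoms C2, C3, C7, N5 and C9 make a five-membered ring, three of them from the chain and two from the alkyne. So each end of the chain has found an alkyne carbon: C9 is bonded to C2, and C7 is bonded to C3. In the ring, the methoxymethyl group on C2 stands next to C9, which keeps its one hydrogen, and the methyl group on C3 stands next to C7, which keeps its two hydrogens. N5 is doubly bonded to C9, and the product is drawn with no formal charge on any atom. Every atom of both partners stays in the product, and nothing leaves.

Each number in a solvent rests on single points at the gas-phase geometries, in electronic energy at B3LYP-D3(BJ)/def2-SVP, and is set against the gas phase; the barrier is counted from the complex of the two partners; up to 0.5 kcal/mol counts as about the same. The calculation finds a barrier of 10.8 kcal/mol in the gas phase. In the conductor-like model acetonitrile raises the barrier by 1.1 kcal/mol and toluene raises it by 0.6 kcal/mol. In SMD acetonitrile raises the barrier by 1.7 kcal/mol and toluene raises it by 1.0 kcal/mol. Between the conductor-like model and SMD the barrier differs most for acetonitrile: by 0.6 kcal/mol, SMD's being the higher. Charges are IAO charges. The labelled atoms are C9, the carbon bearing one hydrogen, N5, the central nitrogen, and C7, the methylene end, all in the chain, along with C2 and C3, the two alkyne carbons; C9-C2 and C7-C3 form as new bonds, and C2-C3 drops to a double bond. At the transition state the labelled atoms bear about as much charge, signs aside, as at the reactant end of the path. In every 100 steps computed alike whose labelled atoms bear about as much charge, signs aside, at the transition state, acetonitrile in the conductor-like model lowers the barrier in 51, raises it in 16 and leaves it about the same in 33: this step belongs to the 16 with the higher barrier; in SMD acetonitrile raises this step's barrier.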